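`Fc1ccc([N:3]=[N+:2]=[N-:8])cc1.FC(F)(F)OC[C:1]#[CH:4]`

Notes on this one, starting from the drawing. N3 carries the para-fluorophenyl ring, N2 sits in the middle of the azide, and N8 is its free end. On the alkyne, C1 carries the methylene arm that ends in the trifluoromethoxy group, and C4 is the open end with its hydrogen. The whole step as drawn: `Fc1ccc([N:3]=[N+:2]=[N-:8])cc1.FC(F)(F)OC[C:1]#[CH:4]>>Fc1ccc(-[n:3]2[n:2][n:8][c:1](COC(F)(F)F)[cH:4]2)cc1`. Two bonds form, N3-C4 and N8-C1. The product ring has five atoms, three nitrogens and two carbons.

The step drawn here, read from left to right, is a 1,3-dipolar cycloaddition of an azide to an alkyne.

What would one guess from the structures alone? The forecaster reasoned that neither partner was strongly activated. The azide would have to bend and the alkyne would have to distort before the bonds began to form. The forecaster thought the aryl group and the electron-poor alkyne should still bring the barrier below that of an alkyl azide with an unsubstituted alkyne. The forecaster reasoned that one carbon-carbon pi bond and one nitrogen-nitrogen pi bond would be traded for two new sigma bonds. It expected the gain of an aromatic ring to carry the step strongly downhill.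

Now to the saddle point itself. The setting, unless another is named: electronic energy, ωB97M-V/def2-TZVP//B3LYP-D3(BJ)/def2-SVP, the gas phase, with a barrier measured from the separated molecules.

The calculation puts the climb at a 17.7 kcal/mol barrier at ωB97M-V/def2-TZVP//B3LYP-D3(BJ)/def2-SVP in the gas phase, in electronic energy, above the separated molecules. The blind forecast of 25.0 kcal/mol for the barrier in electronic energy above the separated molecules at ωB97M-V/def2-TZVP//B3LYP-D3(BJ)/def2-SVP in the gas phase came out 7.3 kcal/mol too high.

Next, the same saddle point in other kinds of energy. Zero-point energy is the vibrational energy that a molecule keeps even at absolute zero. Adding it brings an 18.2 kcal/mol barrier at ωB97M-V/def2-TZVP//B3LYP-D3(BJ)/def2-SVP in the gas phase, in electronic energy with zero-point energy, above the separated molecules. Enthalpy comes next, with an 18.0 kcal/mol barrier at ωB97M-V/def2-TZVP//B3LYP-D3(BJ)/def2-SVP in the gas phase, in enthalpy, above the separated molecules. The harmonic treatment of free energy brings a 30.0 kcal/mol barrier at ωB97M-V/def2-TZVP//B3LYP-D3(BJ)/def2-SVP in the gas phase, in free energy (harmonic, 1 atm), above the separated molecules. Treating the low modes after Grimme brings a 31.7 kcal/mol barrier at ωB97M-V/def2-TZVP//B3LYP-D3(BJ)/def2-SVP in the gas phase, in free energy (low modes after Grimme, 1 atm), above the separated molecules. The standard state is the last thing to vary here. The harmonic treatment then stands at a 28.1 kcal/mol barrier at ωB97M-V/def2-TZVP//B3LYP-D3(BJ)/def2-SVP in the gas phase, in free energy (harmonic, 1 M), above the separated molecules. The Grimme treatment stands at a 29.8 kcal/mol barrier at ωB97M-V/def2-TZVP//B3LYP-D3(BJ)/def2-SVP in the gas phase, in free energy (low modes after Grimme, 1 M), above the separated molecules.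

Moving the start of the count gives a 21.2 kcal/mol barrier at ωB97M-V/def2-TZVP//B3LYP-D3(BJ)/def2-SVP in the gas phase, in electronic energy, above the complex of the two partners. The free energy from that zero comes to a 22.9 kcal/mol barrier at ωB97M-V/def2-TZVP//B3LYP-D3(BJ)/def2-SVP in the gas phase, in free energy (low modes after Grimme, 1 atm), above the complex of the two partners.

How far apart do the two zeros lie? Counted from the complex of the two partners the barrier in electronic energy at B3LYP-D3(BJ)/def2-SVP in the gas phase is 5.1 kcal/mol higher than counted from the separated molecules. The depth of the complex is no sharp number here: in a double-zeta basis close partners borrow each other's basis functions, and that lowers both the complex and the transition state by a few kcal/mol against the separated molecules.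

Now where the step leads. The path shows a -68.7 kcal/mol reaction energy at B3LYP-D3(BJ)/def2-SVP in the gas phase, in electronic energy, between the minima at the two ends of the path. The path also shows a -70.6 kcal/mol reaction energy at ωB97M-V/def2-TZVP//B3LYP-D3(BJ)/def2-SVP in the gas phase, in electronic energy, between the minima at the two ends of the path. The two sides show a -74.4 kcal/mol reaction energy at ωB97M-V/def2-TZVP//B3LYP-D3(BJ)/def2-SVP in the gas phase, in electronic energy, between the separate, relaxed molecules of the two sides. The blind forecast of -60.0 kcal/mol for the reaction energy in electronic energy between the separate, relaxed molecules of the two sides at ωB97M-V/def2-TZVP//B3LYP-D3(BJ)/def2-SVP in the gas phase came out 14.4 kcal/mol too high.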